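`COC(=O)C[C:2](=[O:9])[CH:4]=[C:8]=[O:5].FC(F)(F)[CH:6]=[O:1]`

In the first partner, the ketone carbon C2 carries the oxygen O9 and a methylene group that leads on to the ester group. C2 is bonded to C4, which bears one hydrogen, and C4 is bonded to the ketene carbon C8, which carries the oxygen O5. In the second partner, the carbonyl carbon C6 carries the oxygen O1, one hydrogen and the trifluoromethyl group. The reaction as drawn is `COC(=O)C[C:2](=[O:9])[CH:4]=[C:8]=[O:5].FC(F)(F)[CH:6]=[O:1]>>COC(=O)C[C:2]1=[CH:4][C:8](=[O:5])[O:1][C@H:6](C(F)(F)F)[O:9]1`. As drawn, from left to right, this step is a [4+2] cycloaddition of an alpha-oxoketene with a carbonyl compound to a 1,3-dioxin-4-one. Two bonds form, O9-C6 and C8-O1. In the same step C2-C4 rises to a double bond, while O9-C2, C4-C8 and C6-O1 each drop to a single bond. The product `COC(=O)CC1=CC(=O)O[C@H](C(F)(F)F)O1` holds a six-membered ring with two oxygen atoms in it. How high is the saddle point on the way to that ring? Is its height one number, or does it shift with the kind of energy and with the level of theory on the same geometries? And where does the path end?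

Unless something else is named, an energy here is an electronic energy at ωB97M-V/def2-TZVP on geometries from B3LYP-D3(BJ)/def2-SVP in the gas phase, and a barrier is counted from the complex of the two partners. For this saddle point the calculation finds a barrier of 7.5 kcal/mol in electronic energy above the complex of the two partners at ωB97M-V/def2-TZVP//B3LYP-D3(BJ)/def2-SVP in the gas phase. The kinds of energy come next, beginning with the vibrations at their zero point, and the step now shows a barrier of 8.5 kcal/mol in electronic energy with zero-point energy above the complex of the two partners at ωB97M-V/def2-TZVP//B3LYP-D3(BJ)/def2-SVP in the gas phase. The enthalpy of activation is the heat taken up at constant pressure in going from the starting minimum to the saddle point. Its value here is a barrier of 7.3 kcal/mol in enthalpy above the complex of the two partners at ωB97M-V/def2-TZVP//B3LYP-D3(BJ)/def2-SVP in the gas phase. The same saddle point then carries a barrier of 10.9 kcal/mol in free energy (harmonic, 1 atm) above the complex of the two partners at ωB97M-V/def2-TZVP//B3LYP-D3(BJ)/def2-SVP in the gas phase. On the geometry's own level, going from electronic energy to free energy (harmonic, 1 atm) at B3LYP-D3(BJ)/def2-SVP in the gas phase raises the barrier, counted from the complex of the two partners, by 3.4 kcal/mol. The treatment of the low modes is the next setting, and the calculation arrives at a barrier of 10.1 kcal/mol in free energy (low modes after Grimme, 1 atm) above the complex of the two partners at ωB97M-V/def2-TZVP//B3LYP-D3(BJ)/def2-SVP in the gas phase. The matching shift is given by this clause: going from electronic energy to free energy (low modes after Grimme, 1 atm) at B3LYP-D3(BJ)/def2-SVP in the gas phase raises the barrier, counted from the complex of the two partners, by 2.6 kcal/mol. The standard state comes last among the kinds of energy. The harmonic treatment there yields a barrier of 10.9 kcal/mol in free energy (harmonic, 1 M) above the complex of the two partners at ωB97M-V/def2-TZVP//B3LYP-D3(BJ)/def2-SVP in the gas phase. The treatment of the low modes there yields a barrier of 10.1 kcal/mol in free energy (low modes after Grimme, 1 M) above the complex of the two partners at ωB97M-V/def2-TZVP//B3LYP-D3(BJ)/def2-SVP in the gas phase.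

The level of theory is the other setting, and the structures stay as they are. With the saddle point and the minima on both sides kept as optimised at B3LYP-D3(BJ)/def2-SVP, the barrier in electronic energy above the complex of the two partners in the gas phase comes to 4.3 kcal/mol at B3LYP-D3(BJ)/def2-SVP, 4.0 kcal/mol at B3LYP-D3(BJ)/6-31G(d), 8.7 kcal/mol at M06-2X/def2-TZVP and 7.5 kcal/mol at ωB97M-V/def2-TZVP. With another basis set on the same functional, going from B3LYP-D3(BJ)/def2-SVP to B3LYP-D3(BJ)/6-31G(d)//B3LYP-D3(BJ)/def2-SVP, in electronic energy in the gas phase, moves the barrier, counted from the complex of the two partners, by 0.3 kcal/mol, which counts as about the same. With another functional and basis set, going from B3LYP-D3(BJ)/def2-SVP to M06-2X/def2-TZVP//B3LYP-D3(BJ)/def2-SVP, in electronic energy in the gas phase, raises the barrier, counted from the complex of the two partners, by 4.4 kcal/mol.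

The step has a -24.6 kcal/mol reaction energy in electronic energy between the minima at the two ends of the path at B3LYP-D3(BJ)/def2-SVP in the gas phase. The path shows a -25.4 kcal/mol reaction energy in electronic energy between the minima at the two ends of the path at ωB97M-V/def2-TZVP//B3LYP-D3(BJ)/def2-SVP in the gas phase.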